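The forecaster thought at once of a three-atom dipole meeting a small carbon ring through one of its edges. The two reactants are `C/[N:7]=[NH+:5]/[CH2-:8]` and `C1[CH2:6][CH2:4]1`, and the product is the six-membered ring `C[N:7]1[NH:5][CH2:8][CH2:4]C[CH2:6]1`. Reading the drawn structures side by side, three bonds must change hands. C8-C4 forms. C6-N7 forms. C6-C4 breaks, which opens the three-membered ring, and its carbons become part of the new ring. The reacting atoms make up a ring of five at the saddle point. In the reactant C8 carries the formal negative charge and N5 the formal positive one; the product is drawn with no formal charges.

On the barrier, the forecaster reasoned that a single bond between carbons has to be given up here, where an ordinary dipolar addition to an alkene gives up only a pi bond. It reasoned that the bent bonds of the small ring are weak enough to be opened in this manner, but that a ring with no substituents would have nothing to polarise the breaking bond. The step should therefore be costly, and the forecaster expected a barrier above those of ordinary dipolar additions to alkenes.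

On the geometry, the forecaster mistook C8 for the stronger nucleophilic terminus of the dipole and the methyl-bearing N7 for the weaker partner, though in an azomethine imine like this one the terminal nitrogen is the more nucleophilic end. From that mistaken premise, it expected C8 to push into C4 from the back of the stretching bond, much like a displacement, so that the new carbon-carbon contact would be the tighter of the two. The contact between C6 and N7 was expected to be the looser one. On the position of the transition state, the forecaster reasoned that one new bond would be well along, that the other would be only beginning, and that the breaking bond would be roughly in the middle of its change. It concluded that the transition state should be central, and it thought that the energy released would not pull it toward the reactant side.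

The saddle point and the energies are the RGD1 data set's: electronic energies at B3LYP-D3/TZVP in the gas phase, each side as the set optimised it, each molecule on its own. The set assigned the saddle point to this reaction with a trained classifier and reports no path followed from it at a DFT level. Bond orders (Wiberg, IAO basis) and IAO charges are ours, at B3LYP-D3(BJ)/def2-SVP on the set's geometries.

For the three distances that matter, the calculation gives 2.19 Å for C8-C4 and 2.49 Å for C6-N7 and 2.06 Å for C6-C4 at the transition state. The bond orders belonging to the two new contacts can be set next to each other: the bond order of C6-N7 at the transition state, 0.33, is smaller than that of C8-C4, 0.43. The opening edge of the small ring shows a bond order of 0.52 for C6-C4 at the transition state. On how far the changes have come: C8-C4 has made 43% of its change in bond order, C6-N7 has made 33% of its change in bond order, and C6-C4 has made 48% of its change in bond order. For the average, the three forming and breaking bonds have made 42% of their change in bond order on average. Within the dipole, the calculation gives a bond order of 1.32 for C8-N5 and a bond order of 1.24 for N7-N5.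

Now the energies. The calculation gives a barrier above the separate reactants that comes to 53.1 kcal/mol. For the whole step it gives a reaction energy that comes to -56.9 kcal/mol. For the way back it gives a reverse barrier above the product that comes to 110.0 kcal/mol.

On the carbon-carbon contact: the blind forecast of 2.15 Å for C8-C4 at the transition state came out 0.04 Å too short, which counts as a hit. On the carbon-nitrogen contact: the forecast of 2.45 Å for C6-N7 came out 0.04 Å too short, which counts as a hit. On where the saddle point sits: the blind forecast that the transition state would be central holds: the saddle point is central. On the height of the climb: the blind forecast of 39.0 kcal/mol for the barrier came out 14.1 kcal/mol too low.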